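The reactant `C=C(O)/[C:5](C)=[CH:2]/[C:1](=C)[CH:4]=O` is a branched chain of conjugated double bonds. C1 carries a terminal methylene group and the formyl carbon C4, and it is joined by a single bond to C2, which bears one hydrogen. C2 is doubly bonded to C5, and C5 holds a methyl group and an enol unit, that is, a carbon with a hydroxyl group and a methylene end of its own. In the product `C=C(O)[C:5](C)([CH:4]=O)[CH:2]=[C:1]=C` the formyl group stands on C5. The step is thus a shift of the formyl group across the C1, C2, C5 chain. C5-C4 forms and C1-C4 breaks. C5-C2 drops to a single bond, which leaves C5 as a carbon with four carbon neighbours: methyl, formyl, the enol carbon and C2. C1-C2 rises to a double bond, and as C1 keeps its double bond to the methylene group, an allene results. At the saddle point the reacting atoms C1, C2, C5 and C4 form a ring of four atoms, with the migrating formyl carbon bridging the two ends of the chain.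

Two questions are open. How high is the barrier for such a shift? How does the number differ when the energy is evaluated at other levels on the same set of stationary points? Energies need a convention: the level is B3LYP-D3(BJ)/def2-SVP in the gas phase and the energies are given in electronic energy, unless something else is named; a barrier is counted from the minimum at the reactant end of the path.

For the formyl shift, with the saddle point and the minima on both sides kept as optimised at B3LYP-D3(BJ)/def2-SVP, the barrier in electronic energy above the minimum at the reactant end of the path in the gas phase comes to 72.2 kcal/mol at B3LYP-D3(BJ)/def2-SVP, 73.2 kcal/mol at B3LYP/def2-SVP, 72.7 kcal/mol at M06-2X/def2-TZVP and 74.0 kcal/mol at ωB97M-V/def2-TZVP.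

The reaction energies belong to the same set of stationary points. From reactant minimum to allene minimum the geometry's own level yields a reaction energy of 19.1 kcal/mol in electronic energy between the minima at the two ends of the path at B3LYP-D3(BJ)/def2-SVP in the gas phase. The single points on these minima return a reaction energy of 19.6 kcal/mol in electronic energy between the minima at the two ends of the path at B3LYP/def2-SVP//B3LYP-D3(BJ)/def2-SVP in the gas phase. Next in the series stands a reaction energy of 16.1 kcal/mol in electronic energy between the minima at the two ends of the path at M06-2X/def2-TZVP//B3LYP-D3(BJ)/def2-SVP in the gas phase. The remaining entry is a reaction energy of 15.6 kcal/mol in electronic energy between the minima at the two ends of the path at ωB97M-V/def2-TZVP//B3LYP-D3(BJ)/def2-SVP in the gas phase.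

What remains is the shift of the barrier against the level of the geometry, taken in the same order of levels. For the formyl migration, set against B3LYP-D3(BJ)/def2-SVP, M06-2X/def2-TZVP//B3LYP-D3(BJ)/def2-SVP moves the barrier, counted from the minimum at the reactant end of the path, by 0.5 kcal/mol, which counts as about the same, both in electronic energy in the gas phase. For the same saddle point, set against B3LYP-D3(BJ)/def2-SVP, ωB97M-V/def2-TZVP//B3LYP-D3(BJ)/def2-SVP raises the barrier, counted from the minimum at the reactant end of the path, by 1.9 kcal/mol, both in electronic energy in the gas phase.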